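`Cl[C:6]([CH:4]=[C:2]=[O:1])=[O:10].CC(C)(C)[CH:8]=[O:7]>>CC(C)(C)[C@H:8]1[O:10][C:6](Cl)=[CH:4][C:2](=[O:1])[O:7]1`

`Cl[C:6]([CH:4]=[C:2]=[O:1])=[O:10].[CH2:8]=[O:7]>>Cl[C:6]1=[CH:4][C:2](=[O:1])[O:7][CH2:8][O:10]1`

One class holds both reactions shown: taken from left to right as drawn, either one is a [4+2] cycloaddition of an alpha-oxoketene with a carbonyl compound to a 1,3-dioxin-4-one.

Both the tert-butyl member and the hydrogen member have the same alpha-oxoketene on the left-hand side, the chain O1, C2, C4, C6, O10 with chlorine on C6, and both close the same six-membered ring on the right-hand side. The second molecule on the left is a carbonyl compound with the double bond C8-O7: an aldehyde bearing the tert-butyl group in the tert-butyl member, formaldehyde in the hydrogen member. Each right-hand side is one molecule, its ring running O7, C2, C4, C6, O10, C8. Two bonds form, O10-C8 and C2-O7, and they join the two molecules at both ends. No connection between atoms is lost outright. C8-O7 drops to a single bond, O10-C6 drops to a single bond, and C4-C2 drops to a single bond, while C6-C4 rises to a double bond. The one group that is changed sits on C8: tert-butyl in the tert-butyl member, hydrogen in the hydrogen member. On the left-hand side it stands on the carbonyl carbon; on the right-hand side it stands on the ring carbon between O7 and O10, an atom whose bonds change.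

Reaction energies are ranked with their signs, the more negative being the lower, and not ranked at 1.0 kcal/mol or less apart; either member's reaction energy is a difference between the separate, relaxed molecules of the two sides: right-hand side less left-hand side; what is compared throughout is the electronic reaction energy in the gas phase; reactants and products keep the structures optimised at B3LYP-D3(BJ)/def2-SVP, at whichever level their energy is computed. At B3LYP-D3(BJ)/def2-SVP the tert-butyl member shows a reaction energy of -23.2 kcal/mol, the hydrogen member one of -24.5 kcal/mol; the two differ by 1.3 kcal/mol, with the hydrogen member the lower. For the reaction energy at B3LYP-D3(BJ)/def2-TZVP the calculation returns -16.2 kcal/mol for the tert-butyl member and -18.9 kcal/mol for the hydrogen member: a difference of 2.7 kcal/mol, and the hydrogen member lies lower. The difference, the hydrogen member's reaction energy less the tert-butyl member's, is what a formal exchange would cost or give: the hydrogen member's reaction forwards together with the tert-butyl member's backwards. The tert-butyl member's reaction energy shifts by +7.0 kcal/mol between B3LYP-D3(BJ)/def2-SVP and B3LYP-D3(BJ)/def2-TZVP; the hydrogen member's shifts by +5.6 kcal/mol; that takes the difference from -1.3 kcal/mol to -2.7 kcal/mol: a change of 1.4 kcal/mol. From 470 reactions of this class 828 pairs were formed and counted: signs aside, the median is 7.5 kcal/mol for a reaction energy's shift and 0.5 kcal/mol for a difference's change, and 1.0 kcal/mol bounds the change in eight pairs out of ten; ranking is possible at B3LYP-D3(BJ)/def2-SVP for 555 pairs: at B3LYP-D3(BJ)/def2-TZVP the ranking comes out the same in 506, opposite in none, too close to call in 49; the pairs counted for the class include this pair. On a further pair from this class, the difference at B3LYP-D3(BJ)/def2-SVP is kept as the estimate at B3LYP-D3(BJ)/def2-TZVP, with 1.0 kcal/mol either way covering eight cases out of ten; the ranking is kept in 506 of 555 ranked pairs; single reaction energies are shifted at least twice as much, 7.5 kcal/mol against 0.5 kcal/mol in the median; the 1.0 kcal/mol reflects how the differences scatter, not how accurate either level is. The rule, applied to this pair, misses by 1.4 kcal/mol, outside the 1.0 kcal/mol allowed; and the hydrogen member keeps the lower reaction energy from B3LYP-D3(BJ)/def2-SVP to B3LYP-D3(BJ)/def2-TZVP.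

How often such an estimate holds was counted on some computed cases of the class; for further cases it may hold less often.

With the geometries unchanged, a better level, ωB97M-V/def2-TZVP, gives reaction energies of -23.8 kcal/mol for the tert-butyl member and -25.1 kcal/mol for the hydrogen member.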